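Two bonds have to break in `COC(OC)[C@H]1C[C@@H:4]2[N:8]=[N:5][C@H:9]1[CH:1]=[N:6]2>>COC(OC)[C@H]1C[CH:4]=[N:6][CH:1]=[CH:9]1.[N:5]#[N:8]`: C9-N5 and N8-C4. No bond forms between atoms that were apart. The starting material is a bicycle with C4 and C9 as its bridgeheads, and three bridges of two atoms each run between them: N5 and N8, then C1 and N6, then a carbon pair made of a methylene and the carbon that bears the dimethoxymethyl group. That substituted carbon is bonded to C9. When both bonds are gone, N5 and N8 leave as dinitrogen, and a six-membered ring with N6 in it remains. N5-N8 becomes a triple bond, C9-C1 rises to a double bond, C4-N6 rises to a double bond, and N6-C1 drops to a single bond. As drawn, from left to right, this step is a retro-Diels-Alder loss of dinitrogen from the bicyclic adduct of an azine and an alkene.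

How high is the barrier to this loss of dinitrogen? Which level gives which number, and what does each shift come to against the level that found the geometry? The saddle point and the minima on both sides were optimised at B3LYP-D3(BJ)/def2-SVP, and every other level is a single point on those geometries. The setting, unless another is named: electronic energy, B3LYP-D3(BJ)/def2-SVP, the gas phase; a barrier is measured from the reactant at its lowest located minimum. The calculation arrives at a 7.6 kcal/mol barrier above the reactant at its lowest located minimum, in electronic energy at B3LYP-D3(BJ)/def2-SVP in the gas phase. The first single point returns a 7.2 kcal/mol barrier above the reactant at its lowest located minimum, in electronic energy at B3LYP/def2-SVP//B3LYP-D3(BJ)/def2-SVP in the gas phase. Then comes a 6.3 kcal/mol barrier above the reactant at its lowest located minimum, in electronic energy at B3LYP-D3(BJ)/def2-TZVP//B3LYP-D3(BJ)/def2-SVP in the gas phase. Moving to another functional and basis set, the calculation has a 9.9 kcal/mol barrier above the reactant at its lowest located minimum, in electronic energy at M06-2X/6-311+G(d,p)//B3LYP-D3(BJ)/def2-SVP in the gas phase. Of the remaining two levels, one yields an 11.0 kcal/mol barrier above the reactant at its lowest located minimum, in electronic energy at ωB97M-V/def2-TZVP//B3LYP-D3(BJ)/def2-SVP in the gas phase. The other yields an 11.3 kcal/mol barrier above the reactant at its lowest located minimum, in electronic energy at ωB97X-D/def2-TZVP//B3LYP-D3(BJ)/def2-SVP in the gas phase.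

How do the two sides of the reaction stand against each other? The optimised structures come to a -30.0 kcal/mol reaction energy between the separate, relaxed molecules of the two sides, in electronic energy at B3LYP-D3(BJ)/def2-SVP in the gas phase. The single points, in the same order, return a -34.9 kcal/mol reaction energy between the separate, relaxed molecules of the two sides, in electronic energy at B3LYP/def2-SVP//B3LYP-D3(BJ)/def2-SVP in the gas phase, then a -35.5 kcal/mol reaction energy between the separate, relaxed molecules of the two sides, in electronic energy at B3LYP-D3(BJ)/def2-TZVP//B3LYP-D3(BJ)/def2-SVP in the gas phase. Next stand a -33.3 kcal/mol reaction energy between the separate, relaxed molecules of the two sides, in electronic energy at M06-2X/6-311+G(d,p)//B3LYP-D3(BJ)/def2-SVP in the gas phase and a -33.1 kcal/mol reaction energy between the separate, relaxed molecules of the two sides, in electronic energy at ωB97M-V/def2-TZVP//B3LYP-D3(BJ)/def2-SVP in the gas phase. Closing the series comes a -33.4 kcal/mol reaction energy between the separate, relaxed molecules of the two sides, in electronic energy at ωB97X-D/def2-TZVP//B3LYP-D3(BJ)/def2-SVP in the gas phase.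

Now the barrier once again, level by level. Beginning with the first single point, in electronic energy in the gas phase, the change from B3LYP-D3(BJ)/def2-SVP to B3LYP/def2-SVP//B3LYP-D3(BJ)/def2-SVP moves the barrier, counted from the reactant at its lowest located minimum, by 0.4 kcal/mol, which counts as about the same. For the second, in electronic energy in the gas phase, the change from B3LYP-D3(BJ)/def2-SVP to B3LYP-D3(BJ)/def2-TZVP//B3LYP-D3(BJ)/def2-SVP lowers the barrier, counted from the reactant at its lowest located minimum, by 1.3 kcal/mol. For the third, in electronic energy in the gas phase, the change from B3LYP-D3(BJ)/def2-SVP to M06-2X/6-311+G(d,p)//B3LYP-D3(BJ)/def2-SVP raises the barrier, counted from the reactant at its lowest located minimum, by 2.3 kcal/mol. For the fourth, in electronic energy in the gas phase, the change from B3LYP-D3(BJ)/def2-SVP to ωB97M-V/def2-TZVP//B3LYP-D3(BJ)/def2-SVP raises the barrier, counted from the reactant at its lowest located minimum, by 3.4 kcal/mol. And for the fifth, in electronic energy in the gas phase, the change from B3LYP-D3(BJ)/def2-SVP to ωB97X-D/def2-TZVP//B3LYP-D3(BJ)/def2-SVP raises the barrier, counted from the reactant at its lowest located minimum, by 3.7 kcal/mol.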